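What does "the barrier" mean for this step, and which numbers can be quoted under that name?

In `c1csc([CH:10]=[CH2:8])c1` the carbon C10 carries the five-membered sulfur ring, and C8 is the methylene end of the double bond. In `Fc1cc(F)cc([C:6](=[O:4])[O:1][OH:9])c1` the terminal oxygen O9 carries H9 and is bonded to O1. O1 sits on C6, which also holds the carbonyl oxygen O4 and a ring with two fluorines. These two molecules give `c1csc([C@H:10]2[CH2:8][O:9]2)c1` and `Fc1cc(F)cc([C:6]([OH:4])=[O:1])c1`. The step drawn here, read from left to right, is an epoxidation of an alkene by a peracid (the Prilezhaev reaction). C8-O9, C10-O9 and H9-O4 form, while O9-H9 and O9-O1 break. C8-C10 drops to a single bond, O1-C6 rises to a double bond and C6-O4 drops to a single bond. O9 thus ends in a ring with C8 and C10, and H9 ends on O4.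

Three questions stand open. How high is the saddle point of this step? From which starting point is that height counted? What becomes of the number when the same geometries are taken to other levels?

For the height, a convention comes first: energies are given in electronic energy at ωB97M-V/def2-TZVP//B3LYP-D3(BJ)/def2-SVP in the gas phase, unless something else is named, and a barrier is counted from the separated molecules. In the calculation the step has a barrier of 21.6 kcal/mol at ωB97M-V/def2-TZVP//B3LYP-D3(BJ)/def2-SVP in the gas phase, in electronic energy, above the separated molecules.

The two partners also form a complex, and this minimum at the reactant end of the path is a second starting point. For the same saddle point the calculation then has a barrier of 29.5 kcal/mol at ωB97M-V/def2-TZVP//B3LYP-D3(BJ)/def2-SVP in the gas phase, in electronic energy, above the complex of the two partners. How far apart do the two zeros lie? Counted from the complex of the two partners the barrier in electronic energy at B3LYP-D3(BJ)/def2-SVP in the gas phase is 10.9 kcal/mol higher than counted from the separated molecules. One caution: in a basis of this size each partner borrows the other's basis functions once the two are close, which lowers the complex and the transition state by a few kcal/mol against the separated molecules (basis-set superposition).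

Now the geometries stay as they are and the method for the energy changes. With the saddle point and the minima on both sides kept as optimised at B3LYP-D3(BJ)/def2-SVP, the barrier in electronic energy above the separated molecules in the gas phase comes to 9.5 kcal/mol at B3LYP-D3(BJ)/def2-SVP, 13.5 kcal/mol at PBE0-D3(BJ)/def2-SVP, 18.1 kcal/mol at ωB97X-D/6-311+G(d,p), 21.0 kcal/mol at ωB97X-D/def2-TZVP and 21.6 kcal/mol at ωB97M-V/def2-TZVP. Each of these can also be read as a shift. The first one runs like this: with B3LYP-D3(BJ)/def2-SVP as the reference, PBE0-D3(BJ)/def2-SVP//B3LYP-D3(BJ)/def2-SVP gives a barrier, counted from the separated molecules, that is 4.0 kcal/mol higher, in electronic energy in the gas phase. The next comparison is of the same form: with B3LYP-D3(BJ)/def2-SVP as the reference, ωB97X-D/6-311+G(d,p)//B3LYP-D3(BJ)/def2-SVP gives a barrier, counted from the separated molecules, that is 8.6 kcal/mol higher, in electronic energy in the gas phase. The third completes the set: with B3LYP-D3(BJ)/def2-SVP as the reference, ωB97X-D/def2-TZVP//B3LYP-D3(BJ)/def2-SVP gives a barrier, counted from the separated molecules, that is 11.5 kcal/mol higher, in electronic energy in the gas phase.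

The path ends at the two products.

The step has a reaction energy of -49.7 kcal/mol at B3LYP-D3(BJ)/def2-SVP in the gas phase, in electronic energy, between the minima at the two ends of the path.

The step has a reaction energy of -51.3 kcal/mol at ωB97M-V/def2-TZVP//B3LYP-D3(BJ)/def2-SVP in the gas phase, in electronic energy, between the minima at the two ends of the path.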